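Bonds to make and break, by label, for this step: `CC(C)(C)O[C:1](/[CH:2]=[N:7]/C)=[N+:5]=[N-:4]>>CC(C)(C)O[c:1]1[cH:2][n:7](C)[n:4][n:5]1`. As drawn, from left to right, this step is a ring closure of an alpha-diazoimine to a 1,2,3-triazole.

N7-N4 is the bond to make, and it is the one new bond of the step. Nothing has to break outright: every pair of atoms bonded on the left is still bonded on the right. Note to self, the work beyond that new bond lies in how the drawn bonds are rearranged.

The left side is an open chain, `C/[N:7]=[CH:2]/[C:1](=[N+:5]=[N-:4])OC(C)(C)C`. N5 is the inner diazo nitrogen, formally positive, and N4 is the terminal one, formally negative. N7 is the imine nitrogen, and its lone partner in the new bond is that terminal N4.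

The right side is `C[n:7]1[cH:2][c:1](OC(C)(C)C)[n:5][n:4]1`, a neutral molecule with no formal charges. Its five-membered ring holds three nitrogens in a row and two carbons. Write the ring with localised double bonds: N7-C2 and C1-N5 each drop to a single bond, and C2-C1 rises to a double bond.

At the reacting atoms, C1 bears a tert-butoxy group, C2 bears one hydrogen, and N7 bears a methyl group. On the right, that methyl group stands on the ring nitrogen N7, which is now bonded to N4.

The geometries, the harmonic frequencies and the energies all come from one level, B3LYP-D3(BJ)/def2-SVP in the gas phase; each reaction energy is the difference between the reactant and the product, each at its lowest located minimum: what the product side has, less what the reactant side has; in this class one molecule becomes another; each species counts as an ideal gas at 1 atm, 298.15 K. The electronic reaction energy of this step, -30.2 kcal/mol, becomes -27.0 kcal/mol in free energy: the correction amounts to +3.2 kcal/mol. By itself the entropy term is +1.5 kcal/mol: no molecule is gained or lost, so little free motion is traded for vibration or back; the rest of the correction, +1.7 kcal/mol, is zero-point energy and thermal enthalpy. Whatever the class, over 14,077 computed steps in which one molecule becomes another, the largest with 26 non-hydrogen atoms, the corrections have their median at 0.0 kcal/mol; -1.7 kcal/mol to +2.8 kcal/mol holds four in five; for any such step of a class not counted here the electronic reaction energy stands as the estimate; margin 2.8 kcal/mol. +3.1 kcal/mol is the median correction of 92 counted steps of this one class; four in five of them lie from +2.3 kcal/mol to +3.7 kcal/mol; this step lies inside that range. The finer rule puts the reaction energy in free energy of a further step of the class at its electronic reaction energy plus 3.1 kcal/mol, margin 0.8 kcal/mol, as far as that range reaches from the median; a margin here is on the correction alone, not on the reaction energy's own accuracy. This step by the coarser rule: -30.2 kcal/mol unchanged, against -27.0 kcal/mol from the calculation, a gap of 3.2 kcal/mol, outside that rule's margin of 2.8 kcal/mol. With the class's median instead, -30.2 kcal/mol plus 3.1 kcal/mol makes -27.1 kcal/mol, 0.1 kcal/mol away from the computed -27.0 kcal/mol, inside the class's margin of 0.8 kcal/mol; of the two the class's rule lands nearer.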